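On the board we have `C[N+:2](=[CH2:7])[N-:9]C(=O)c1ccccc1.CO[C:5]#[CH:1]>>CO[C:5]1=[CH:1][N:9](C(=O)c2ccccc2)[N:2](C)[CH2:7]1`, and we begin with its bonds: C7-C5 and N9-C1 form, C7-N2 drops to a single bond, and the triple bond C5-C1 ends as a double bond. Let us look at the two partners. In `C[N+:2](=[CH2:7])[N-:9]C(=O)c1ccccc1` the methylene end is C7, joined by a double bond to N2, and N2 is joined to N9, which bears the benzoyl group. In `CO[C:5]#[CH:1]` C5 carries the methoxy group and C1 carries the hydrogen.

The same partners can also meet the other way round, and we write that beneath it as `C[N+:2](=[CH2:7])[N-:9]C(=O)c1ccccc1.CO[C:5]#[CH:1]>>CO[C:5]1=[CH:1][CH2:7][N:2](C)[N:9]1C(=O)c1ccccc1`. Here C7-C1 and N9-C5 form, C7-N2 again drops to a single bond, and C1-C5 ends as a double bond. Either way we draw a five-membered ring. The carbon with the methoxy group stands next to the methylene carbon in one ring and next to the nitrogen with the benzoyl group in the other. We have a fork, then, with two names: substituted carbon at carbon where C5 meets C7, and substituted carbon at nitrogen where C5 meets N9.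

Three questions go up on the board. How far have the new bonds come at each transition state? How high is each barrier? And where do the two transition states differ in charge?

For what comes now, bond orders are Wiberg bond orders in the IAO basis and charges are IAO charges, at B3LYP-D3(BJ)/def2-SVP. We take the path that joins C5 to C7, and its optimised saddle point has lengths of 2.18 Å for C7-C5 and 2.42 Å for N9-C1 at the transition state of the substituted carbon at carbon path. Now we turn to the path that joins C5 to N9, where the optimised structure has lengths of 2.11 Å for C7-C1 and 2.64 Å for N9-C5 at the transition state of the substituted carbon at nitrogen path. Which of these two new bonds has come further? At the transition state of the substituted carbon at nitrogen path, C7-C1 is further along than N9-C5. And where do the two saddle points stand along their paths? The transition state is early in both paths.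

Now we come to the heights, and here the level is ωB97M-V/def2-TZVP//B3LYP-D3(BJ)/def2-SVP in the gas phase, energies are told in electronic energy and a barrier is measured from the separated molecules, save where something else is named. Setting the two paths side by side in the calculation, going from the substituted carbon at carbon path to the substituted carbon at nitrogen path lowers the barrier in electronic energy above the separated molecules at ωB97M-V/def2-TZVP//B3LYP-D3(BJ)/def2-SVP in the gas phase by 4.0 kcal/mol, from 12.5 kcal/mol to 8.5 kcal/mol. Of the two, the substituted carbon at nitrogen path is favoured over the substituted carbon at carbon path, of the paths computed. The geometry level has its own pair of barriers: the barrier in electronic energy above the separated molecules at B3LYP-D3(BJ)/def2-SVP in the gas phase on the substituted carbon at carbon path, 7.9 kcal/mol, is higher than that on the substituted carbon at nitrogen path, 3.4 kcal/mol. We also write down the two products, and for them the reaction energy in electronic energy between the separate, relaxed molecules of the two sides at ωB97M-V/def2-TZVP//B3LYP-D3(BJ)/def2-SVP in the gas phase on the substituted carbon at carbon path, -67.6 kcal/mol, is lower than that on the substituted carbon at nitrogen path, -66.4 kcal/mol.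

That leaves the third question, and we go atom by atom through the ring that is forming. On the alkyne, one saddle point has C5 with a charge of 0.11 e at the transition state of the substituted carbon at carbon path and C1 with a charge of -0.29 e. The other saddle point has C5 with a charge of 0.22 e at the transition state of the substituted carbon at nitrogen path and C1 with a charge of -0.33 e. We move on to the methylene end of the other partner. The charge on C7 at the transition state of the substituted carbon at carbon path, -0.15 e, is more negative than that at the transition state of the substituted carbon at nitrogen path, -0.11 e. Then we take the nitrogen with the benzoyl group. The charge on N9 at the transition state of the substituted carbon at nitrogen path, -0.39 e, is more negative than that at the transition state of the substituted carbon at carbon path, -0.31 e. Does the charge on N9 go along with the barrier in this pair?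

In this pair the lower barrier in electronic energy above the separated molecules at ωB97M-V/def2-TZVP//B3LYP-D3(BJ)/def2-SVP in the gas phase goes with the more negative charge on N9 at the transition state.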